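As drawn in `CC(C)OC[C:4]#[CH:3].C[BH:5]C>>CC(C)OC[C:4](=[CH2:3])[B:5](C)C`, the alkyne end C3 carries one hydrogen, and its neighbour C4 carries a methylene group joined to an ether oxygen that bears an isopropyl group; on the other molecule, B5 carries two methyl groups and H5.

As drawn, from left to right, this step is a hydroboration of an alkyne by a free monomeric borane, boron and hydrogen adding to one side over four centres.

The left side holds two molecules: the alkyne `[CH:3]#[C:4]COC(C)C`, whose triple bond stands at the end of the chain, and the borane `C[BH:5]C`, in which B5 has three partners. The right side holds one molecule, the alkenylborane `[CH2:3]=[C:4](COC(C)C)[B:5](C)C`, which contains every atom of both. Two bonds are new on the product side: C4-B5 forms and C3-H5 forms. One bond is gone: B5-H5 breaks, and H5 passes from B5 to C3. The bond C4-C3 is triple on the left and double on the right. In the product, boron stands on C4, the carbon with the methylene group, and C3 is a methylene end with two hydrogens, the former H5 among them. C4 has three partners, C3, B5 and the methylene carbon, and bears no hydrogen. B5 again has three partners, all of them carbon atoms.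

One set of geometries, optimised at B3LYP-D3(BJ)/def2-SVP, serves both levels; by reaction energy is meant the difference between the separate, relaxed molecules of the two sides; all energies are electronic energies in the gas phase.

From B3LYP-D3(BJ)/def2-SVP to B3LYP-D3(BJ)/def2-TZVP this step's reaction energy goes from -55.0 kcal/mol to -50.0 kcal/mol; that is a shift of +5.0 kcal/mol.

Among the 104 steps counted for this class, the median shift is +4.4 kcal/mol and eight of ten fall between +4.0 kcal/mol and +5.3 kcal/mol; this step, one of those counted, lies inside that span.

For a further step in this class, the estimate of the reaction energy at B3LYP-D3(BJ)/def2-TZVP is the value at B3LYP-D3(BJ)/def2-SVP plus 4.4 kcal/mol, with a margin of 0.9 kcal/mol (how far the span above reaches from its median); the margin is on the shift between the two levels alone, not on how accurate either level is.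

For this step the rule yields -55.0 kcal/mol plus 4.4 kcal/mol, that is -50.6 kcal/mol, where B3LYP-D3(BJ)/def2-TZVP gives -50.0 kcal/mol; the difference, 0.6 kcal/mol, is inside the margin.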